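Begin with what the forecaster had in front of it: the structures, the bonds that change, the level, the medium and the question. It had no number from the calculation, so you are in the same seat. The step as drawn is `C[C:3](=O)[O:8]/[CH:5]=[CH:2]\[C:6](c1cccc([N+](=O)[O-])c1)=[O:9]>>C[C:3](=O)[O:9]/[C:6](c1cccc([N+](=O)[O-])c1)=[CH:2]\[CH:5]=[O:8]`.

The step drawn here, read from left to right, is a 1,5-shift of an acyl group between the two oxygens of an enol ester of a 1,3-dicarbonyl compound.

Read the left side with me. C3, the acetyl carbon, sits on O8, and O8 sits on C5. C5 is doubly bonded to C2, C2 is joined to C6, and C6 carries O9 as a ketone oxygen and also the ring with the nitro group. Now read the right side. C3 sits on O9, C6 is doubly bonded to C2, and C5 carries O8 as a carbonyl oxygen. So O9-C3 forms and O8-C3 breaks. C6-C2 rises to a double bond, and C2-C5 drops to a single bond. C5-O8 rises to a double bond, and O9-C6 drops to a single bond.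

What would somebody make of this with only the drawing? The forecaster pictured C3 as roughly tetrahedral at the transition state, with both of its bonds to oxygen partly made and partly broken. It reasoned that no charges would have to separate far. The forecaster expected the cost of the barrier to lie in the reorganisation of the pi system. The forecaster judged the two sides comparable in stability, and it expected a central transition state. Both bonds at C3 should be stretched to similar lengths, with the bond to O9 marginally shorter than the bond to O8.

Now turn to the calculation, and settle its terms: barriers are counted from the reactant at its lowest located minimum; unless something else is named they are given in electronic energy, in the gas phase, at ωB97M-V/def2-TZVP//B3LYP-D3(BJ)/def2-SVP. Take the step as a whole, and you get a reaction energy in electronic energy between the separate, relaxed molecules of the two sides at ωB97M-V/def2-TZVP//B3LYP-D3(BJ)/def2-SVP in the gas phase that comes to 3.2 kcal/mol. And how high is the climb? The calculation arrives at a barrier in electronic energy above the reactant at its lowest located minimum at ωB97M-V/def2-TZVP//B3LYP-D3(BJ)/def2-SVP in the gas phase that comes to 16.7 kcal/mol. The blind forecast of 29.0 kcal/mol for the barrier in electronic energy above the reactant at its lowest located minimum at ωB97M-V/def2-TZVP//B3LYP-D3(BJ)/def2-SVP in the gas phase lies 12.3 kcal/mol over the calculated value.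

What does the saddle point look like? It is a true saddle, with a single imaginary frequency of 386i cm-1. One bond at the acyl carbon shows O8-C3 at 1.40 Å at the reactant end of the path. The optimised saddle point has O8-C3 at 1.78 Å at the transition state. The forecast of 1.98 Å for O8-C3 is 0.20 Å longer than the calculated value. Its partner ends as O9-C3 at 1.40 Å at the product end of the path, and the saddle point has O9-C3 at 1.77 Å at the transition state. On this second bond, the forecast of 1.92 Å for O9-C3 is 0.15 Å longer than the calculated value and counts as a hit.

Next, look at the electrons. Bond orders are Wiberg bond orders in the IAO basis and charges are IAO charges, at B3LYP-D3(BJ)/def2-SVP. Follow the oxygen that lets go of the acyl group: you find a charge of -0.32 e on O8 at the reactant end of the path, and then a charge of -0.38 e on O8 at the transition state. The receiving oxygen has a charge of -0.44 e on O9 at the reactant end of the path, and then a charge of -0.40 e on O9 at the transition state. The acyl carbon has a charge of 0.55 e on C3 at the reactant end of the path, and then a charge of 0.55 e on C3 at the transition state.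

What about the bonds themselves? At the acyl carbon you read O9-C3 with a bond order of 0.45 and O8-C3 with a bond order of 0.44. Along the carbon chain you read C6-C2 with a bond order of 1.34 and C2-C5 with a bond order of 1.38. Toward the two oxygens you read C5-O8 with a bond order of 1.46 and O9-C6 with a bond order of 1.39. O9-C3 has made 46% of its change in bond order, and O8-C3 has made 54% of its change in bond order. On average the two forming and breaking bonds stand at 50% of their change in bond order.

Where does that put the saddle point on the path? The blind forecast that the transition state would be central holds: the saddle point is central.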